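`Fc1ccc([N:3]=[N+:9]=[N-:7])cc1.C[C:2]#[CH:1]>>C[c:2]1[n:3](-c2ccc(F)cc2)[n:9][n:7][cH:1]1`

`Fc1ccc([N:3]=[N+:9]=[N-:7])cc1.C1CC1[C:2]#[CH:1]>>Fc1ccc(-[n:3]2[n:9][n:7][cH:1][c:2]2C2CC2)cc1`

Read from left to right, both reactions drawn here are of one class: each is a 1,3-dipolar cycloaddition of an azide to an alkyne.

The azide is the same molecule in the methyl member and the cyclopropyl member: a benzene ring with a fluorine at one position and, para to it, the chain N3, N9, N7, attached through N3. As drawn, N9 carries the formal positive charge and N7 the formal negative charge. The partner in each member is a terminal alkyne, in which C1 carries a hydrogen and is joined by the triple bond C2-C1 to C2.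

Two bonds form in both members: N3-C2 joins the aryl-bearing nitrogen to the substituted alkyne carbon, and N7-C1 joins the terminal nitrogen of the azide to the alkyne carbon that carries the hydrogen. No bond breaks as drawn; N3-N9, N9-N7 and C2-C1 persist as bonds of the new ring.

The one group that is changed stands on C2, an atom that gains a bond. It is a methyl group in the methyl member and, in the cyclopropyl member, a three-membered carbon ring attached through one of its carbons.

Each product is a triazole, a ring of five atoms in the sequence N3, N9, N7, C1, C2. There N3 carries the para-fluorophenyl ring, C1 keeps its hydrogen, and C2, bonded to N3, carries the methyl or cyclopropyl group.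

The numbers compared are electronic energies in the gas phase; the geometries come from B3LYP-D3(BJ)/def2-SVP for both levels; for either member a barrier is the height above the separated molecules; a gap is called only where it is larger than 1.0 kcal/mol.

The methyl member's barrier stands at 22.8 kcal/mol and the cyclopropyl member's at 22.1 kcal/mol at M06-2X/def2-TZVP: the two lie 0.7 kcal/mol apart, too close to call.

At ωB97M-V/def2-TZVP the barrier is 20.3 kcal/mol for the methyl member and 19.2 kcal/mol for the cyclopropyl member, a gap of 1.1 kcal/mol with the cyclopropyl member as the lower.

The change from M06-2X/def2-TZVP to ωB97M-V/def2-TZVP moves the methyl member's barrier by -2.5 kcal/mol and the cyclopropyl member's by -2.9 kcal/mol; the gap between the two, counted as the cyclopropyl member's barrier less the methyl member's, changes from -0.7 kcal/mol to -1.1 kcal/mol, by 0.4 kcal/mol.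

With 510 pairs of 385 reactions of this class counted, a barrier's move has a median size of 2.6 kcal/mol, a gap's move one of 0.1 kcal/mol, and eight of ten gaps move by no more than 0.3 kcal/mol; of the 275 pairs whose gap is called at M06-2X/def2-TZVP, the order at ωB97M-V/def2-TZVP is the same in 258, the reverse in none and too close to call in 17; this pair is among those counted.

With a further pair of the class in view, carry the gap over from M06-2X/def2-TZVP to ωB97M-V/def2-TZVP unchanged and allow 0.3 kcal/mol, which covers eight cases of ten; a single barrier is another matter: its median move, 2.6 kcal/mol, is at least twice the gap's, 0.1 kcal/mol; how true either level is lies outside these numbers.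

This pair's own move of the gap, 0.4 kcal/mol, lies beyond the 0.3 kcal/mol that covers eight cases of ten; at M06-2X/def2-TZVP the two are too close to call; at ωB97M-V/def2-TZVP the cyclopropyl member has the lower barrier.

How often such an estimate holds was counted on some computed cases of the class; for further cases it may hold less often.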